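How high is the barrier of the step `F[Si:4](F)(F)[CH2:7]/[CH:6]=[CH:5]/c1ccc(Cl)cc1>>F[Si:4](F)(F)[C@@H:5](c1ccc(Cl)cc1)[CH:6]=[CH2:7]`, and which numbers can be quoted for it?

A new bond Si4-C5 forms and Si4-C7 breaks. The trifluorosilyl group thus moves from the methylene end C7 to C5, the carbon that carries the chlorophenyl ring. Along the three-carbon chain, C7-C6 rises to a double bond and C6-C5 drops to a single bond. As drawn, from left to right, this step is a 1,3-silyl shift of an allylsilane. The product has a vinyl group made of C6 and C7, and C5 bears silicon, the ring and a hydrogen.

One saddle point connects these two structures, yet several correct numbers can describe its height. How high does it stand? From which starting point is it counted? How far does the number move with the level of theory, and how far with the medium?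

Read every energy as electronic energy at ωB97M-V/def2-TZVP on geometries from B3LYP-D3(BJ)/def2-SVP in the gas phase unless the sentence names something else, and every barrier as measured from the reactant at its lowest located minimum. On this convention the step has a barrier above the reactant at its lowest located minimum, in electronic energy at ωB97M-V/def2-TZVP//B3LYP-D3(BJ)/def2-SVP in the gas phase that comes to 47.6 kcal/mol.

One molecule reacts here, so the count has one reactant to start from. Its lowest minimum is the zero used so far. The path also has a minimum of its own, and that makes a second starting point. From there the step shows a barrier above the minimum at the reactant end of the path, in electronic energy at ωB97M-V/def2-TZVP//B3LYP-D3(BJ)/def2-SVP in the gas phase that comes to 47.5 kcal/mol.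

Now the level of theory, with the geometries left as they are. One set of structures, the saddle point and the minima on both sides as optimised at B3LYP-D3(BJ)/def2-SVP, gives a barrier in electronic energy above the reactant at its lowest located minimum in the gas phase of 47.4 kcal/mol at B3LYP-D3(BJ)/def2-SVP, 50.5 kcal/mol at B3LYP/6-31G(d), 45.6 kcal/mol at PBE0-D3(BJ)/def2-TZVP, 49.0 kcal/mol at ωB97X-D/def2-TZVP and 47.6 kcal/mol at ωB97M-V/def2-TZVP. Taking the shifts one at a time, set against B3LYP-D3(BJ)/def2-SVP, B3LYP/6-31G(d)//B3LYP-D3(BJ)/def2-SVP raises the barrier, counted from the reactant at its lowest located minimum, by 3.1 kcal/mol, both in electronic energy in the gas phase. Next in line, set against B3LYP-D3(BJ)/def2-SVP, PBE0-D3(BJ)/def2-TZVP//B3LYP-D3(BJ)/def2-SVP lowers the barrier, counted from the reactant at its lowest located minimum, by 1.8 kcal/mol, both in electronic energy in the gas phase. Last among the levels, set against B3LYP-D3(BJ)/def2-SVP, ωB97X-D/def2-TZVP//B3LYP-D3(BJ)/def2-SVP raises the barrier, counted from the reactant at its lowest located minimum, by 1.6 kcal/mol, both in electronic energy in the gas phase.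

The remaining question is the medium, treated with two continuum models for each of two solvents. For the first solvent, going from the gas phase to a conductor-like polarizable continuum model of toluene at B3LYP-D3(BJ)/def2-SVP, in electronic energy, moves the barrier, counted from the reactant at its lowest located minimum, by 1.0 kcal/mol, which counts as about the same, and going from the gas phase to the SMD (solvation model based on density) continuum model of toluene at B3LYP-D3(BJ)/def2-SVP, in electronic energy, moves the barrier, counted from the reactant at its lowest located minimum, by 0.4 kcal/mol, which counts as about the same. For the second, going from the gas phase to a conductor-like polarizable continuum model of acetonitrile at B3LYP-D3(BJ)/def2-SVP, in electronic energy, lowers the barrier, counted from the reactant at its lowest located minimum, by 1.8 kcal/mol, and going from the gas phase to the SMD (solvation model based on density) continuum model of acetonitrile at B3LYP-D3(BJ)/def2-SVP, in electronic energy, lowers the barrier, counted from the reactant at its lowest located minimum, by 1.8 kcal/mol.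

Where does the step lead?

The step has a 5.4 kcal/mol reaction energy between the minima at the two ends of the path, in electronic energy at ωB97M-V/def2-TZVP//B3LYP-D3(BJ)/def2-SVP in the gas phase. The calculation also has a 6.0 kcal/mol reaction energy between the minima at the two ends of the path, in electronic energy at B3LYP-D3(BJ)/def2-SVP in the gas phase.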